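`C[C:4]1=[C:5](C2CC2)[O:3][C:8](=[O:6])[C:10]1=[O:9]`

A methyl group sits on C4 and a cyclopropyl group on C5, the two carbons of the ring double bond in the reaction as drawn: `C[C:4]1=[C:5](C2CC2)[O:3][C:8](=[O:6])[C:10]1=[O:9]>>C[C:4]([C:5](C1CC1)=[O:3])=[C:10]=[O:9].[C-:8]#[O+:6]`. As drawn, from left to right, this step is a loss of carbon monoxide from a furan-2,3-dione to an alpha-oxoketene. The ring of the reactant, `C[C:4]1=[C:5](C2CC2)[O:3][C:8](=[O:6])[C:10]1=[O:9]`, has five atoms: O3, C5, C4, C10 and C8. C8 and C10 are neighbouring carbonyl carbons, C8 carrying O6 and C10 carrying O9, and neither bears a hydrogen or a carbon group outside the ring. O3 is the ring oxygen, joined to C5 on one side and to the carbonyl carbon C8 on the other. C4 is bonded to C10 as well as to C5.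

Two bonds break, O3-C8 and C8-C10, and both belong to C8. Every bond in the products joins atoms that are already joined in the reactant, and the one molecule becomes two. The methyl and cyclopropyl groups stay on their carbons, and the three-membered ring stays closed.

C8 leaves the ring with O6 still attached, as carbon monoxide, `[C-:8]#[O+:6]`. The C8-O6 bond, drawn double in the reactant, is drawn triple there, with a formal negative charge on C8 and a formal positive charge on O6. The other four ring atoms, with O9, make up the open chain `C[C:4](=[C:10]=[O:9])[C:5](=[O:3])C1CC1`. In it, O3-C5 rises to a double bond and C4-C5 drops to a single bond, which makes C5 a ketone carbon bearing the cyclopropyl group. C10-C4 rises to a double bond, and C10, bearing O9, is now the ketene carbon. C4 carries the methyl group, the ketone carbon C5 and the double bond to C10.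

Counted from the reactant at its lowest located minimum; in this class one molecule passes through the saddle point; all at B3LYP-D3(BJ)/def2-SVP, geometries and harmonic frequencies too, as an ideal gas at 298.15 K and 1 atm. The Gibbs free energy of activation is the electronic barrier plus the changes in zero-point energy and thermal enthalpy, plus the entropy term, which is minus the temperature times the change in entropy. This reaction's barrier: 31.6 kcal/mol in electronic energy, 28.4 kcal/mol in free energy; the correction is -3.2 kcal/mol. One molecule keeps its translation and nearly all its rotation: the entropy term alone comes to -1.2 kcal/mol. 313 reactions of the class are counted: their median correction is -4.0 kcal/mol, and four of five run from -4.5 kcal/mol to -3.2 kcal/mol; here it lies at the upper end of that range. What to try on a further reaction of the class: take off 4.0 kcal/mol, allow a margin of 0.8 kcal/mol; at least four cases in five stayed inside that. Here: 27.6 kcal/mol with the median correction, 28.4 kcal/mol by the calculation: 0.8 kcal/mol apart, inside the margin.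

How often such an estimate holds was counted on some computed cases of the class; for further cases it may hold less often.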